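Faced with `C=[CH:5][NH:3][CH2:9]/[N:7]=C\C>>[NH:3]=[CH2:9].C=[CH:5]/[N:7]=C/C`, the forecaster thought of a vinyl group on the move between two nitrogens. As drawn, C5 is doubly bonded to a terminal methylene carbon and singly bonded to N3, N3 is bonded to C9, and C9 is bonded to N7, which is doubly bonded to an unlabelled carbon bearing a methyl group. C5-N7 forms, N3-C5 breaks, C9-N7 breaks and C9-N3 rises to a double bond. Every hydrogen stays on its atom as drawn.

The forecaster pictured C5, N3, C9 and N7 as a four-membered ring at the transition state, with C5 between the two nitrogens. The forecaster reasoned that four-centre shifts of this kind would be electronically unfavourable unless lone pairs helped. It thought that the lone pairs on N3 and N7 would help somewhat. The N7 lone pair could begin to bond to C5, and the N3 lone pair could develop into the new pi bond to C9. The forecaster reasoned as well that the vinyl group on N3 should stabilise partial positive character at C5 during the migration, but this was mistaken: C5 is the vinyl group's own carbon, so such a charge would be vinylic, with no allylic stabilisation. The forecaster argued that two strong single bonds to nitrogen would still have to be largely broken before the new ones were fully made, and that the transition state would carry considerable charge separation. The forecaster inferred a barrier from the balance of that help and that cost. The forecaster judged the overall exchange of bonds to be close to neutral in energy, and it concluded that the transition state should be central. It expected the forming C5-N7 bond to be long at that point, and it expected the breaking C9-N7 bond to be somewhat shorter but already well stretched.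

The calculation now takes over from the structures. The level is M06-2X/def2-TZVP//B3LYP-D3(BJ)/def2-SVP in the gas phase and the energies are given in electronic energy, unless something else is named; a barrier is counted from the minimum at the reactant end of the path. In the calculation, on the geometries optimised at B3LYP-D3(BJ)/def2-SVP, the saddle point's and those of the minima on both sides, the barrier in electronic energy above the minimum at the reactant end of the path in the gas phase comes to 71.2 kcal/mol at B3LYP-D3(BJ)/def2-SVP, 70.0 kcal/mol at ωB97M-V/def2-TZVP and 70.7 kcal/mol at M06-2X/def2-TZVP. The blind forecast of 40.0 kcal/mol for the barrier in electronic energy above the minimum at the reactant end of the path at M06-2X/def2-TZVP//B3LYP-D3(BJ)/def2-SVP in the gas phase lies 30.7 kcal/mol under the calculated value. The energy balance of the step comes out as a reaction energy of 16.4 kcal/mol in electronic energy between the minima at the two ends of the path at M06-2X/def2-TZVP//B3LYP-D3(BJ)/def2-SVP in the gas phase. At this level and between these minima, the step is more uphill than the forecaster's guess of close to neutral.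

Attention moves to the saddle point itself, a structure with a single imaginary frequency of 415i cm-1. For the new bond, the optimised structures have a C5-N7 distance of 1.40 Å at the product end of the path and a C5-N7 distance of 1.55 Å at the transition state. The forecast of 2.05 Å for C5-N7 is 0.50 Å longer than the calculated value. For the bond that C9 gives up, the structures on the path have a C9-N7 distance of 1.45 Å at the reactant end of the path and a C9-N7 distance of 1.49 Å at the transition state. The forecast of 1.90 Å for C9-N7 is 0.41 Å longer than the calculated value. The third of these bonds, the one that C5 gives up, has an N3-C5 distance of 1.39 Å at the reactant end of the path and an N3-C5 distance of 1.83 Å at the transition state.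

The charges are IAO charges and the bond orders are of Wiberg's kind, in the IAO basis, at B3LYP-D3(BJ)/def2-SVP. How far has each bond come by the saddle point? The structure holds C5-N7 with a bond order of 0.80 at the transition state, N3-C5 with a bond order of 0.55 and C9-N7 with a bond order of 0.91. Beside them stands C9-N3 with a bond order of 1.08. C5-N7 has made 72% of its change in bond order, and N3-C5 has made 53% of its change in bond order. C9-N7 has made 9% of its change in bond order. On average the three forming and breaking bonds stand at 45% of their change in bond order. The calculation assigns the step a synchronicity of 0.60 at the transition state. Turning to the motion across the barrier, of the stretching of the three forming and breaking bonds in the imaginary mode, N3-C5 makes up 85%. Of the stretching of the three forming and breaking bonds in the imaginary mode, C5-N7 makes up 13%.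

At the nitrogen that keeps C9, the calculation has -0.33 e on N3 at the reactant end of the path and -0.54 e on N3 at the transition state. At the nitrogen that receives C5, it has -0.29 e on N7 at the reactant end of the path and -0.02 e on N7 at the transition state. The path runs in one stage. As to the place of the saddle point on the path, the blind forecast that the transition state would be central holds: the saddle point is central.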